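In `c1ccc([C:3]#[N+:2][S-:1])cc1.Fc1cccc([C:9]#[CH:7])c1>>Fc1cccc(-[c:9]2[s:1][n:2][c:3](-c3ccccc3)[cH:7]2)c1`, two bonds have to be made: C3-C7 and S1-C9. C3, the carbon that carries the phenyl group, joins C7, the alkyne carbon that carries the hydrogen, while the sulfur S1 joins C9, the alkyne carbon that carries the fluorophenyl group. Nothing drawn is cut outright: C3-N2 and C7-C9, both triple bonds in the reactants, end up as ring bonds in the product. The step drawn here, read from left to right, is a 1,3-dipolar cycloaddition of a nitrile sulfide to an alkyne. The product holds a five-membered ring of S1, N2, C3, C7 and C9, with the phenyl group on C3 and the fluorophenyl group on C9.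

Between the separated molecules and that ring stands a saddle point. The saddle point and the minima on both sides were optimised at B3LYP-D3(BJ)/def2-SVP, and every other level named below is a single point on those structures. How high is the saddle point, how far does the number differ from level to level, and how much energy separates the two sides of the reaction? Unless something else is named, an energy here is an electronic energy at B3LYP-D3(BJ)/def2-SVP in the gas phase and a barrier is counted from the separated molecules. For the saddle point, the calculation gives a barrier of 6.7 kcal/mol above the separated molecules, in electronic energy at B3LYP-D3(BJ)/def2-SVP in the gas phase. The two sides of the step are separated by a reaction energy that comes to -80.4 kcal/mol between the separate, relaxed molecules of the two sides, in electronic energy at B3LYP-D3(BJ)/def2-SVP in the gas phase.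

What does the dispersion term contribute to that barrier? At B3LYP-D3(BJ)/def2-SVP, in electronic energy, the D3(BJ) dispersion term lowers the barrier, counted from the separated molecules, by 7.6 kcal/mol. The next single point sets that term aside and gives a barrier of 14.3 kcal/mol above the separated molecules, in electronic energy at B3LYP/def2-SVP//B3LYP-D3(BJ)/def2-SVP in the gas phase. For the two sides, the same single points yield a reaction energy that comes to -71.7 kcal/mol between the separate, relaxed molecules of the two sides, in electronic energy at B3LYP/def2-SVP//B3LYP-D3(BJ)/def2-SVP in the gas phase.

Two levels remain, each with another functional and another basis set. The first of them gives a barrier of 13.2 kcal/mol above the separated molecules, in electronic energy at M06-2X/def2-TZVP//B3LYP-D3(BJ)/def2-SVP in the gas phase. Set against the geometry's own level, going from B3LYP-D3(BJ)/def2-SVP to M06-2X/def2-TZVP//B3LYP-D3(BJ)/def2-SVP, in electronic energy in the gas phase, raises the barrier, counted from the separated molecules, by 6.5 kcal/mol. Its figure for the two sides is a reaction energy that comes to -79.5 kcal/mol between the separate, relaxed molecules of the two sides, in electronic energy at M06-2X/def2-TZVP//B3LYP-D3(BJ)/def2-SVP in the gas phase. The last level in the series gives a barrier of 11.5 kcal/mol above the separated molecules, in electronic energy at ωB97M-V/def2-TZVP//B3LYP-D3(BJ)/def2-SVP in the gas phase. Against the same reference, going from B3LYP-D3(BJ)/def2-SVP to ωB97M-V/def2-TZVP//B3LYP-D3(BJ)/def2-SVP, in electronic energy in the gas phase, raises the barrier, counted from the separated molecules, by 4.8 kcal/mol. The two sides of the step, finally, are separated by a reaction energy that comes to -86.2 kcal/mol between the separate, relaxed molecules of the two sides, in electronic energy at ωB97M-V/def2-TZVP//B3LYP-D3(BJ)/def2-SVP in the gas phase.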